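`CC/[N:7]=[C:1](\C)[O:6][C:3](=O)C(F)F>>CC[N:7]([C:1](C)=[O:6])[C:3](=O)C(F)F`

`CC/[N:7]=[C:1](\C)[O:6][C:3](=O)C#N>>CC[N:7]([C:1](C)=[O:6])[C:3](=O)C#N`

The pair shown is made of two reactions of a single class: each time, from left to right as drawn, a Mumm rearrangement.

What stays the same in both reactions: N7 carries an ethyl group, C1 carries a methyl group, and C3 is a carbonyl carbon with its own doubly bonded oxygen. Left-hand side, each time: one open-chain molecule, with O6 as the link between C1 and C3, and N7 attached to C1 alone among the labelled carbons. Right-hand side, each time: again one open-chain molecule with the same atoms, an isomer of the left-hand side. Now N7 is the link between C1 and C3, and O6 is a carbonyl oxygen on C1, so the right-hand side has two carbonyls on one nitrogen. Bond ledger for both members: N7-C3 is the new bond, O6-C3 is lost, C1-O6 rises to a double bond, C1-N7 drops to a single bond. The one group changed: difluoromethyl in the difluoromethyl member, cyano in the cyano member. Through its carbon it is bonded directly to C3 on each side, so it sits on an atom whose bonds change. From that group carbon, O6 on the left and N7 on the right are two bonds off, and C1 is three bonds off.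

At neither level is a structure relaxed again: reactants and products stand as optimised at B3LYP-D3(BJ)/def2-SVP; reaction energies are ranked with their signs, the more negative being the lower, and not ranked at 1.0 kcal/mol or less apart; neither the kind of energy nor the medium changes: each number is an electronic reaction energy in the gas phase; one definition serves both members: right-hand side less left-hand side, taken between the reactant and the product, each at its lowest located minimum.

At M06-2X/def2-TZVP the reaction energy of the difluoromethyl member is -19.8 kcal/mol and that of the cyano member -20.9 kcal/mol, so that the cyano member lies 1.1 kcal/mol lower.

At ωB97M-V/def2-TZVP the difluoromethyl member shows a reaction energy of -19.9 kcal/mol, the cyano member one of -20.9 kcal/mol, 1.0 kcal/mol from each other: no lower member is named.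

The difference, the cyano member's reaction energy less the difluoromethyl member's, is itself a reaction energy: that of a formal exchange, the cyano member's reaction run forwards and the difluoromethyl member's run backwards.

The difluoromethyl member's reaction energy shifts by -0.1 kcal/mol between M06-2X/def2-TZVP and ωB97M-V/def2-TZVP; the cyano member's shifts by 0.0 kcal/mol; the difference was -1.1 kcal/mol and becomes -1.0 kcal/mol: a change of 0.1 kcal/mol.

The count for this class covers 141 pairs built from 117 reactions: by size, reaction energies shift by 0.3 kcal/mol in the median and differences change by 0.2 kcal/mol; eight in ten differences change by no more than 0.9 kcal/mol; a lower member is named at M06-2X/def2-TZVP in 108 pairs; at ωB97M-V/def2-TZVP that member stays lower in 105, gives way in none, and the call is too close in 3; this pair was itself counted for the class.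

Looking ahead to the next pair of this class, the difference at M06-2X/def2-TZVP is kept as the estimate at ωB97M-V/def2-TZVP, with 0.9 kcal/mol either way covering eight cases out of ten; of the 108 ranked pairs the ranking survives in 105; a difference changes by 0.2 kcal/mol in the median, a reaction energy on its own shifts by 0.3 kcal/mol: more, though not twice as much; whether either level is right in itself, these counts do not say.

In this pair the difference changes by 0.1 kcal/mol, within the rule's 0.9 kcal/mol; at M06-2X/def2-TZVP the lower reaction energy belongs to the cyano member; at ωB97M-V/def2-TZVP the call is too close.

How often such an estimate holds was counted on some computed cases of the class; for further cases it may hold less often.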